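One reacting carbon carries two hydrogens, and the other carries an amine nitrogen with a methyl group and a benzyl group on it, as the drawing has it: `[CH2:8]=[N+:4]=[N-:6].CN(Cc1ccccc1)[C:9]#[N:1]>>CN(Cc1ccccc1)[C:9]1=[N:1][N:6]=[N:4][CH2:8]1`. As drawn, from left to right, this step is a 1,3-dipolar cycloaddition of a diazo compound to a nitrile.

The diazo compound `[CH2:8]=[N+:4]=[N-:6]` is a chain of three atoms, with C8 at one end, N4 in the middle and N6 at the other end. C8 carries its two hydrogens and no other group. N4 bears the formal plus charge and N6 the formal minus charge, and neither nitrogen carries a substituent.

The nitrile `CN(Cc1ccccc1)[C:9]#[N:1]` has its triple bond between C9 and N1. C9 carries the amine nitrogen, and the phenyl ring of the benzyl group stands one methylene away from that nitrogen. N1 is the bare end of the triple bond, with nothing attached to it.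

Both ends of the three-atom chain find a partner on the nitrile. C8 attaches to C9, and C8-C9 is a new bond between the two carbons. N6 attaches to N1, and N6-N1 is a new bond between two nitrogens. Two bonds form in this step. C8-N4 drops to a single bond, and C9-N1 drops to a double bond. N4-N6 is drawn as a double bond on both sides of the arrow.

The product `CN(Cc1ccccc1)[C:9]1=[N:1][N:6]=[N:4][CH2:8]1` holds a new ring of five atoms, two carbons and three nitrogens. C8 is now a ring methylene, C9 bears the amine nitrogen as a ring substituent, and the formal charges are gone.

On geometries from B3LYP-D3(BJ)/def2-SVP throughout: electronic energies in the gas phase, with barriers from the separated molecules. This step's barrier reads 22.9 kcal/mol at B3LYP/def2-SVP and 17.3 kcal/mol at B3LYP-D3(BJ)/def2-SVP, a move by -5.6 kcal/mol. Its class, 47 steps computed alike, has a median of -6.6 kcal/mol for that change, with eight of ten from -8.7 kcal/mol to -5.2 kcal/mol: this step lies inside that span. A next step of this class computed alike: its barrier at B3LYP/def2-SVP plus the class's median, give or take 2.1 kcal/mol, is what to expect at B3LYP-D3(BJ)/def2-SVP: it held in eight of ten or more of these steps. For this step the sum is 16.3 kcal/mol and the barrier at B3LYP-D3(BJ)/def2-SVP 17.3 kcal/mol: 1.0 kcal/mol apart, within the allowance; with nothing added the two barriers lie 5.6 kcal/mol apart; this step is one of the 47 steps counted.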